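`N[N:8](C[C:2](O)=[O:1])[CH:4]=O`

Let me list the bonds. N8-C2 forms. C4-O1 forms. N8-C4 breaks. C2-O1 drops to a single bond. That is the whole ledger, and I read it off the labelled reaction `N[N:8](C[C:2](O)=[O:1])[CH:4]=O>>N[N:8]1C[C@@:2]1(O)[O:1][CH:4]=O`.

Now the structures. The reactant is `N[N:8](C[C:2](O)=[O:1])[CH:4]=O`. N8 carries an amino group, a formyl group through C4, and a methylene group. That methylene group leads on to C2, the carbon of the carboxylic acid. O1 is the doubly bonded oxygen on C2. The product is `N[N:8]1C[C@@:2]1(O)[O:1][CH:4]=O`. Here N8, the methylene carbon and C2 make a ring of three atoms. C2 keeps its hydroxyl group and now holds O1 by a single bond. O1 carries the formyl group. So the formyl carbon C4 moves from nitrogen to oxygen, and N8 takes C2 in exchange.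

The reacting atoms are N8, C2, O1 and C4. At the transition state they form a ring of four atoms.

My questions. Where on the path does the transition state lie? How high is it? Do the three bonds change together, or one after the other? Does the path run in one go?

I need conventions. For energies, unless something else is named, an energy here is an electronic energy at B3LYP-D3(BJ)/def2-SVP in the gas phase, and a barrier is counted from the minimum at the reactant end of the path. For bonds, the bond orders are of Wiberg's kind, in the IAO basis.

I walk from the reactant end. I watch the two contacts that must close, and the amide bond that must open. In the calculation, at 26% of the stretch of the path in which the bonds change the electronic energy at B3LYP-D3(BJ)/def2-SVP in the gas phase is 53.6 kcal/mol above the minimum at the reactant end of the path, with N8-C2 at 1.90 Å (bond order 0.19), C4-O1 at 2.01 Å (0.15), N8-C4 at 1.49 Å (0.93).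

Next I look for the top. As for its place, the transition state lies at 50% of the stretch of the path in which the bonds change. By a second yardstick, judged by how far the bond changes have come, the transition state is central. What does the four-atom ring look like there? The computed path says that at 50% of the stretch of the path in which the bonds change the electronic energy at B3LYP-D3(BJ)/def2-SVP in the gas phase is 75.0 kcal/mol above the minimum at the reactant end of the path, with N8-C2 at 1.56 Å (bond order 0.70), C4-O1 at 1.66 Å (0.57), N8-C4 at 1.69 Å (0.60).

How high is that, stated as a barrier? The climb comes out as a 75.0 kcal/mol barrier in electronic energy above the minimum at the reactant end of the path at B3LYP-D3(BJ)/def2-SVP in the gas phase. A second level on the same geometry gives a 72.5 kcal/mol barrier in electronic energy above the minimum at the reactant end of the path at ωB97M-V/def2-TZVP//B3LYP-D3(BJ)/def2-SVP in the gas phase.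

Now the question of order. I compare the bonds pair by pair at the saddle point. For the two new bonds, N8-C2 is further along than C4-O1 at the transition state. For the two bonds at nitrogen, at the transition state, N8-C4 is less advanced than N8-C2. For the two bonds at the formyl carbon, C4-O1 and N8-C4 are about equally far along at the transition state.

I also want the midpoint of each change. On the nitrogen-to-carbon closure, N8-C2 reaches half of its change at 38% of the stretch of the path in which the bonds change. On the formyl transfer, C4-O1 reaches half of its change at 48% of that stretch, and N8-C4 reaches half of its change at 49% of that stretch.

Does any resting place interrupt the walk? On that count, the path runs in one stage.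

One more stop, past the top. I look at the formyl carbon again, between the nitrogen it leaves and the oxygen it joins, and at the small ring. There, at 75% of the stretch of the path in which the bonds change the electronic energy at B3LYP-D3(BJ)/def2-SVP in the gas phase is 69.1 kcal/mol above the minimum at the reactant end of the path, with N8-C2 at 1.46 Å (bond order 0.87), C4-O1 at 1.45 Å (0.85), N8-C4 at 2.08 Å (0.21).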